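A: On seeing `C1([C@]([O-:8])(OC)[NH+:2]2CCCC2)[C@H](CCC=1C(=O)Nc1ccc(-c2cc(ccc2)OC)cc1F)O.[O:5]=[c:4]1[nH:7]cccc1>>[OH:8][C@](C1=C(C(=O)Nc2c(F)cc(cc2)-c2cc(OC)ccc2)CC[C@@H]1O)([N:2]1CCCC1)OC.[OH:5][c:4]1[n:7]cccc1`, the forecaster thought of the pyridone as a shuttle working with two hands.

B: What does each hand do?

A: In the substrate N2 bears the positive charge and O8 the negative one. N7 of the pyridone gives H7 to O8, and O5 takes H2 from N2. O8-H7 and H2-O5 form; N2-H2 and N7-H7 break. In kind, the step is a proton relay via 2-pyridone that turns a zwitterionic tetrahedral adduct into the neutral form.

B: What grounds did the forecaster have for judging the height of the barrier?

A: The forecaster reasoned that neutralising the charge-separated adduct should release much energy, even after paying for the less favoured pyridine tautomer. The forecaster argued that such a step should have an early, low barrier. Zero-point loss in the moving protons should lower the barrier further, and the free-energy correction should be small.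

B: And the two protons at the saddle point?

A: The forecaster judged O8 a very strong base, and it reasoned that the N7-H7 bond should be polarised toward O8. The forecaster expected the transfer of H7 to be the further advanced, with a pyridonate-like ring at the transition state. The negative charge growing on O5 should then pull H2 from the ammonium. The forecaster expected N7-H7 to be stretched beyond its normal length and H2-O5 to be long.

B: Now the calculation. What is its setting?

A: The scale is gas-phase free energy (low modes treated after Grimme, 1 atm and 298 K), from the reactant-side minimum, except where stated; at the start of the path the molecules form a single complex. Coordinates and energies are those of a neural network potential named OrbMol v2.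

B: How large is the barrier, then?

A: The computation returns a barrier of 1.6 kcal/mol. The blind forecast of 3.0 kcal/mol for the barrier ended up 1.4 kcal/mol too high. The barrier comes from a single initial conformer.

B: And the energy balance of the step?

A: This step carries a reaction energy of -0.3 kcal/mol, between the minima at either end, the products lying together as one complex. At this level and between these minima, the step releases less energy than the forecaster expected.

B: Let us look at the bonds around N2 and O8.

A: For N2-H2 the optimised structures give N2-H2 measuring 1.04 Å at the path's start and N2-H2 at 1.10 Å in the transition state. The new bond at O8 appears as O8-H7 at 1.15 Å in the transition structure and O8-H7 at 0.99 Å at the product end.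

B: How far have these bonds changed?

A: Bond orders are Wiberg values, by GFN2-xTB. The saddle point has an O8-H7 bond order of 0.52 at the saddle point, with an N2-H2 bond order of 0.69 beside it. In the pyridine ring, the carbon-oxygen bond shows an O5-C4 bond order of 1.38.

B: What about the bond that H7 gives up?

A: Here the saddle point has an N7-H7 bond order of 0.35. Across the two structures the bond measures N7-H7 at 1.05 Å at the reactant end of the path and N7-H7 at 1.35 Å at the transition state. The guess of 1.25 Å for N7-H7 proved 0.10 Å too short.

B: And the bond that H2 gains?

A: Its computed strength appears as an H2-O5 bond order of 0.20. The two structures give H2-O5 measuring 1.01 Å at the path's product end and H2-O5 at 1.47 Å at the transition state. The guess of 1.45 Å for H2-O5 lay 0.02 Å too short. The potential approximates ωB97M-V/def2-TZVPD. A shift fitted to DFT on related steps lowered the energy of the saddle point by three tenths of a kcal/mol.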